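In `[CH:8]#[N+:1][CH2-:5].C[Si](C)(C)[C:4]#[CH:2]>>C[Si](C)(C)[C:4]1=[CH:2][CH:8]=[N:1][CH2:5]1`, the bonds that have to be made are C8-C2 and C5-C4, and none has to be broken outright. The step drawn here, read from left to right, is a 1,3-dipolar cycloaddition of a nitrile ylide to an alkyne.

What are the two molecules? The nitrile ylide is an open chain of three heavy atoms: C8, carrying one hydrogen, is triple-bonded to N1, and N1 is joined to the methylene carbon C5. N1 bears the formal positive charge and C5 the formal negative one. In the alkyne, C2 carries one hydrogen and C4 carries the trimethylsilyl group.

What does the product look like? C8-C2 and C5-C4 close a five-membered ring of C4, C2, C8, N1 and C5, which bears no formal charge. C2-C4 is a double bond there, and the carbon-nitrogen triple bond has become a double bond.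

Nothing was optimised in a solvent model: the gas-phase geometries are kept, and the energy in such a model is computed on them as they are; the zero of every barrier is the separated molecules; all barriers rest on electronic energies from B3LYP-D3(BJ)/def2-SVP. This step's barrier stands at 4.3 kcal/mol in the gas phase and at 5.5 kcal/mol in a conductor-like polarizable continuum model of toluene: a change of +1.2 kcal/mol. With 305 steps of this class counted, eight of ten shifts lie from +0.6 kcal/mol to +1.4 kcal/mol, around a median of +1.0 kcal/mol; this step is one of the counted; it lies within that span. With a further step of the class in view, the barrier in the gas phase plus 1.0 kcal/mol serves as the estimate of the one in the conductor-like model of toluene; that estimate has a margin of 0.4 kcal/mol, the span's greatest distance from the median; the margin tells how well the one medium's barrier can stand in for the other's, nothing on the continuum model's accuracy. Taking this step as the case, 4.3 kcal/mol plus 1.0 kcal/mol is 5.3 kcal/mol, while the conductor-like model of toluene gives 5.5 kcal/mol, so that 0.2 kcal/mol lies between the two, inside the margin; the barrier in the gas phase, left as it is, lies 1.2 kcal/mol from the value computed in the conductor-like model of toluene.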